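`CO[c:7]1[cH:6][cH:4]o[cH:3]1.NC(=O)[CH:8]=[CH2:2]>>CO[C:7]1=[CH:6][C@@H:4]2O[C@H:3]1[C@@H:8](C(N)=O)[CH2:2]2`

`CO[c:7]1[cH:6][cH:4]o[cH:3]1.O=C[CH:8]=[CH2:2]>>CO[C:7]1=[CH:6][C@@H:4]2O[C@H:3]1[C@@H:8](C=O)[CH2:2]2`

The pair shown is made of two reactions of a single class: from left to right as drawn, a Diels-Alder reaction each time.

Both members share one molecule on the left-hand side, a furan with a methoxy group on C7, and each pairs it with an alkene whose double bond is C2-C8, with a methylene end at C2. Each right-hand side is one bicyclic molecule: C2, C4, C6, C7, C3 and C8 make up a ring of six carbons, and the furan's oxygen bridges C3 and C4. Two bonds are new on the right-hand side, C4-C2 and C3-C8, and these join the two left-hand molecules. In either member no link between two atoms is gone entirely; the remaining change is one of drawn bond order. C4-C6 and C7-C3 drop to single bonds, C2-C8 drops to a single bond, and C6-C7 rises to a double bond. The one group that is changed stands on C8: a carbamoyl group in the carbamoyl member, a formyl group in the formyl member. On the left-hand side it sits on an alkene carbon; on the right-hand side it sits on the same atom, now an end of the new bond C3-C8. In each member the group is thus attached directly to an atom whose bonds change, through its carbonyl carbon, which carries nitrogen in the carbamoyl member and hydrogen in the formyl member.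

Either member's reaction energy is a difference between the separate, relaxed molecules of the two sides: right-hand side less left-hand side; the same structures, those optimised at B3LYP-D3(BJ)/def2-SVP, are used at both levels; the reaction energies compared are electronic ones, for the gas phase; lower means further towards the negative; at 1.0 kcal/mol or less apart, two reaction energies are too close to call.

The reaction energies at M06-2X/def2-TZVP are -19.0 kcal/mol (the carbamoyl member) and -15.4 kcal/mol (the formyl member); the carbamoyl member's reaction energy is the lower of the two, by 3.6 kcal/mol.

For the reaction energy at ωB97M-V/def2-TZVP the calculation returns -22.3 kcal/mol for the carbamoyl member and -18.5 kcal/mol for the formyl member; the carbamoyl member's reaction energy is the lower of the two, by 3.8 kcal/mol.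

The formyl member's reaction energy less the carbamoyl member's equals the energy of an exchange on paper, in which the formyl member's reaction runs forwards and the carbamoyl member's backwards.

The carbamoyl member's reaction energy shifts by -3.3 kcal/mol between M06-2X/def2-TZVP and ωB97M-V/def2-TZVP; the formyl member's shifts by -3.1 kcal/mol; the difference between the two changes by 0.2 kcal/mol, from +3.6 kcal/mol to +3.8 kcal/mol.

From 3,823 reactions of this class 3,579 pairs were formed and counted: the median sizes are 2.6 kcal/mol for the shift of a reaction energy and 0.2 kcal/mol for the change of a difference; in eight pairs out of ten the change stays at 0.4 kcal/mol or less; a lower member can be named at M06-2X/def2-TZVP in 2,149 pairs: at ωB97M-V/def2-TZVP the same member is lower in 2,058, the other in none, and the call is too close in 91; this pair was itself counted.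

Given a further pair from this class, take the difference as it stands at M06-2X/def2-TZVP and use that value at ωB97M-V/def2-TZVP: eight pairs out of ten stay within 0.4 kcal/mol; the ranking is kept in 2,058 of 2,149 ranked pairs; single reaction energies are shifted at least twice as much, 2.6 kcal/mol against 0.2 kcal/mol in the median; the 0.4 kcal/mol reflects how the differences scatter, not how accurate either level is.

Held against that rule, this pair's difference changes by 0.2 kcal/mol, within the rule's 0.4 kcal/mol; at M06-2X/def2-TZVP as at ωB97M-V/def2-TZVP, the lower reaction energy belongs to the carbamoyl member.

How often such an estimate holds was counted on some computed cases of the class; for further cases it may hold less often.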